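As drawn, the first partner `N[C:6](O)=[O:3]` carries an amino group and a hydroxyl group on the carbonyl carbon C6, whose double bond runs to O3. The second partner `[H]/[N:7]=[C:9](\C)N` has an imine nitrogen N7 that bears one hydrogen and is doubly bonded to C9, and C9 holds a methyl group and an amino group. The product `C[C@:9]1(N)[O:3][C@:6](N)(O)[NH:7]1` is a ring of four atoms in which carbon alternates with oxygen and nitrogen. To reach it, N7-C6 forms and C9-O3 forms. C6-O3 drops to a single bond, and C9-N7 drops to a single bond. The reacting atoms themselves make up the four-membered ring of the transition state.

What would one expect from these structures alone? The forecaster reasoned that a fully even closure of two polarized double bonds should be disfavoured. It reasoned that N7 should be the nucleophile, helped by the amino group on C9, and that C6 should be the electrophile. The attack of nitrogen on the carbonyl carbon was therefore expected to open the sequence, with charge pushed onto O3. The forecaster thought that the oxygen would close onto C9 only once that charge had built up, so that one saddle point would be followed by a charge-separated stretch and the path would run in two stages. The barrier was expected to be high, since the forecaster argued that two pi bonds and the conjugation of the carbamic acid would be given up for a small ring. The forecaster pictured a late transition state, in which the nitrogen-carbon bond should be the more developed of the two.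

Two conventions are needed to follow the path. For the energies, unless something else is named, an energy here is an electronic energy at B3LYP-D3(BJ)/def2-SVP in the gas phase, and a barrier is counted from the complex of the two partners. For the bonds, by bond order is meant the Wiberg bond order in the IAO basis.

Near the reactant end, the thing to look at is how each of the two new contacts stands: 24% into the stretch of the path in which the bonds change, the electronic energy at B3LYP-D3(BJ)/def2-SVP in the gas phase stands at 51.9 kcal/mol above the complex of the two partners; N7-C6 is 1.92 Å long (bond order 0.30), C9-O3 is 2.51 Å long (0.01).

The next place of interest is the top of the profile, where the same two contacts can be inspected again: 62% into that stretch the energy stands at 68.6 kcal/mol; N7-C6 is 1.55 Å long (bond order 0.79), C9-O3 is 2.09 Å long (0.26).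

On the sequence of the two new bonds, the blind forecast that N7-C6 would change before C9-O3 along the path holds: along the path C9-O3 lags behind N7-C6. On the number of stages, the forecast that the path would run in two stages does not hold: along the path the bonds change in one stage. As to where the saddle point lies, the forecast that the transition state would be late does not hold: judged by how far the bond changes have come, the transition state is central.

There remains the height of the climb. The calculation gives a 68.6 kcal/mol barrier in electronic energy above the complex of the two partners at B3LYP-D3(BJ)/def2-SVP in the gas phase. On the same geometries, the second functional gives a 62.6 kcal/mol barrier in electronic energy above the complex of the two partners at ωB97M-V/def2-TZVP//B3LYP-D3(BJ)/def2-SVP in the gas phase. Against the path's own value, the blind forecast of 40.0 kcal/mol for the barrier in electronic energy above the complex of the two partners at B3LYP-D3(BJ)/def2-SVP in the gas phase came out 28.6 kcal/mol too low.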